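`O=[C:4]=[C:2](Cl)Cl.C[Si](C)(C)C[C:9]#[C:3]C(F)(F)F`

Both reactions start from the same ketene, `O=[C:4]=[C:2](Cl)Cl`, and in both the partner is an alkyne with a trifluoromethyl group on C3. In both, C2-C3 forms between the dichlorinated carbon of the ketene and C3, and C4-C9 forms between the carbonyl carbon and C9, in the same step. The product each time is a four-membered ring ketone. The (trimethylsilyl)methyl member is drawn as `O=[C:4]=[C:2](Cl)Cl.C[Si](C)(C)C[C:9]#[C:3]C(F)(F)F>>C[Si](C)(C)C[C:9]1=[C:3](C(F)(F)F)[C:2](Cl)(Cl)[C:4]1=O`, and the 1,3-dioxolan-2-yl member as `O=[C:4]=[C:2](Cl)Cl.FC(F)(F)[C:3]#[C:9]C1OCCO1>>O=[C:4]1[C:2](Cl)(Cl)[C:3](C(F)(F)F)=[C:9]1C1OCCO1`.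

The one difference is the group on C9. The (trimethylsilyl)methyl group joins C9 through a methylene carbon that bears the silicon atom; the 1,3-dioxolan-2-yl group joins C9 through the ring carbon that lies between the two oxygens. C9 is itself a reacting atom, one end of the new bond C4-C9. What does this change do to the barrier? Does it show at C4-C9, the bond on the changed carbon, or also at C2-C3, one alkyne carbon further off?

Energies follow one convention: unless something else is named, barriers are counted from the complex of the two partners and given in electronic energy, in the gas phase, at ωB97M-V/def2-TZVP//B3LYP-D3(BJ)/def2-SVP. In the calculation, going from the (trimethylsilyl)methyl member to the 1,3-dioxolan-2-yl member raises the barrier in electronic energy above the complex of the two partners at ωB97M-V/def2-TZVP//B3LYP-D3(BJ)/def2-SVP in the gas phase by 2.7 kcal/mol, from 24.9 kcal/mol to 27.6 kcal/mol. The comparison from here on stays with distances and bond progress, and it assigns no cause.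

Each transition state can now be read bond by bond. Throughout, by bond order is meant the Wiberg bond order in the IAO basis, at B3LYP-D3(BJ)/def2-SVP. The inquiry opens at C4-C9, the bond that the varied carbon enters: C4-C9 at the transition state of the (trimethylsilyl)methyl member, 1.74 Å, is shorter than that bond at the transition state of the 1,3-dioxolan-2-yl member, 1.78 Å. Then comes C2-C3, the bond at the carbon that carries the trifluoromethyl group: C2-C3 at the transition state of the (trimethylsilyl)methyl member, 2.70 Å, is shorter than that bond at the transition state of the 1,3-dioxolan-2-yl member, 2.99 Å.

Within each member, how do the two new bonds stand to each other? At the transition state of the (trimethylsilyl)methyl member, C2-C3 is less advanced than C4-C9, and C4-C9 is further along than C2-C3 at the transition state of the 1,3-dioxolan-2-yl member. Where on the path do the two saddle points lie? In the calculation, the transition state is early in both members. How do the two members compare in overall progress and in evenness? The two members are about the same in the mean share of their change in bond order that the two forming bonds have made and the synchronicity, all at the transition state.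

The path ends at the ring ketone, and the reaction energy in electronic energy between the minima at the two ends of the path at ωB97M-V/def2-TZVP//B3LYP-D3(BJ)/def2-SVP in the gas phase for the 1,3-dioxolan-2-yl member, -51.4 kcal/mol, is higher than that for the (trimethylsilyl)methyl member, -53.7 kcal/mol.

Does the C2-C3 distance at the transition state go along with the barrier in this pair?

In this pair the lower barrier in electronic energy above the complex of the two partners at ωB97M-V/def2-TZVP//B3LYP-D3(BJ)/def2-SVP in the gas phase goes with the shorter C2-C3 distance at the transition state.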